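`COC(=O)[N:1]=[N+:2]=[N-:3].CCC(=O)[C:5](C)=[CH2:9]`

N1 of the azide carries a methoxycarbonyl group. C5 of the alkene carries a methyl group and a propanoyl group, while C9 at the other end is a bare methylene. Drawn out, the reaction is `COC(=O)[N:1]=[N+:2]=[N-:3].CCC(=O)[C:5](C)=[CH2:9]>>CCC(=O)[C@@:5]1(C)[N:1](C(=O)OC)[N:2]=[N:3][CH2:9]1`. As drawn, from left to right, this step is a 1,3-dipolar cycloaddition of an azide to an alkene. Two bonds form, N1-C5 and N3-C9. C5-C9 drops to a single bond and N1-N2 drops to a single bond. The product holds a five-membered ring made of C5, N1, N2, N3 and C9. At the transition state the carbonyl group on C5 stands s-cis, its oxygen on the same side of its bond to C5 as the double bond C5-C9.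

What would a chemist make of that before any calculation? The forecaster reasoned that a quaternary C5 would raise the barrier compared with a terminal alkene. The forecaster thought the groups on the azide and on the alkene would leave both partners somewhat electron-poor, so neither should activate the other. The forecaster concluded that the barrier should reflect this unassisted pairing. On the energy of the whole step, the forecaster reasoned that two pi bonds would be traded for two sigma bonds, so the step should run clearly downhill. It thought that closing the ring at a quaternary carbon would hold some of that energy back.

Now for the height of the climb. Unless something else is named, barriers are counted from the separated molecules and given in electronic energy, in the gas phase, at ωB97M-V/def2-TZVP//B3LYP-D3(BJ)/def2-SVP. The calculation puts the saddle point at a 19.3 kcal/mol barrier above the separated molecules, in electronic energy at ωB97M-V/def2-TZVP//B3LYP-D3(BJ)/def2-SVP in the gas phase. The blind forecast of 24.0 kcal/mol for the barrier in electronic energy above the separated molecules at ωB97M-V/def2-TZVP//B3LYP-D3(BJ)/def2-SVP in the gas phase proved 4.7 kcal/mol too high.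

That is the bare figure, and a chemist planning a reaction will want the others beside it. The first correction brings a 20.2 kcal/mol barrier above the separated molecules, in electronic energy with zero-point energy at ωB97M-V/def2-TZVP//B3LYP-D3(BJ)/def2-SVP in the gas phase. Next comes a 19.7 kcal/mol barrier above the separated molecules, in enthalpy at ωB97M-V/def2-TZVP//B3LYP-D3(BJ)/def2-SVP in the gas phase. Free energy enters with a 33.2 kcal/mol barrier above the separated molecules, in free energy (harmonic, 1 atm) at ωB97M-V/def2-TZVP//B3LYP-D3(BJ)/def2-SVP in the gas phase. The soft vibrations get their own treatment in a 34.0 kcal/mol barrier above the separated molecules, in free energy (low modes after Grimme, 1 atm) at ωB97M-V/def2-TZVP//B3LYP-D3(BJ)/def2-SVP in the gas phase.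

For molecules dissolved in a liquid, free energies are referred to a fixed concentration, the molar standard state, in place of a fixed gas pressure. On that footing the saddle point stands at a 31.3 kcal/mol barrier above the separated molecules, in free energy (harmonic, 1 M) at ωB97M-V/def2-TZVP//B3LYP-D3(BJ)/def2-SVP in the gas phase. The low-mode treatment on the same footing brings a 32.1 kcal/mol barrier above the separated molecules, in free energy (low modes after Grimme, 1 M) at ωB97M-V/def2-TZVP//B3LYP-D3(BJ)/def2-SVP in the gas phase.

Where does the step lead? The path ends with a reaction energy of -19.6 kcal/mol between the minima at the two ends of the path, in electronic energy at B3LYP-D3(BJ)/def2-SVP in the gas phase. The path also shows a reaction energy of -24.6 kcal/mol between the minima at the two ends of the path, in electronic energy at ωB97M-V/def2-TZVP//B3LYP-D3(BJ)/def2-SVP in the gas phase. The two sides show a reaction energy of -30.6 kcal/mol between the separate, relaxed molecules of the two sides, in electronic energy at ωB97M-V/def2-TZVP//B3LYP-D3(BJ)/def2-SVP in the gas phase. As for the energy of the whole step, the blind forecast of -29.0 kcal/mol for the reaction energy in electronic energy between the separate, relaxed molecules of the two sides at ωB97M-V/def2-TZVP//B3LYP-D3(BJ)/def2-SVP in the gas phase proved 1.6 kcal/mol too high, which counts as a hit.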